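What is the barrier of the step `C[C:6]#[C:5]C.c1ccc2c(c1)O[B:8]([Br:4])O2>>C/[C:6](=[C:5](\C)[Br:4])[B:8]1Oc2ccccc2O1` in two kinds of calculation, where does it stand among the steps of its class, and what is to be allowed for on a next step of that class? The bonds to be made are C6-B8 and C5-Br4, and the bond to be broken is B8-Br4. As drawn, from left to right, this step is a haloboration of an alkyne, boron and the halogen adding to one side over four centres. The alkyne is a chain of four carbons: C5 and C6 are joined by the triple bond, and each of them bears one methyl group. The boron partner has B8 in a five-membered ring, bonded to two ring oxygens, and each oxygen is bonded in turn to one of two adjacent carbons of a benzene ring. The remaining bond at B8 goes to Br4, the one bromine of the reaction. In the product C6-C5 is a double bond; C6 bears B8 and a methyl group, C5 bears Br4 and a methyl group, and B8 and Br4 stand cis across that double bond, as do the two methyl groups. On geometries from B3LYP-D3(BJ)/def2-SVP throughout: electronic energies in the gas phase, with barriers from the separated molecules. 26.2 kcal/mol at B3LYP/def2-SVP, 18.1 kcal/mol at B3LYP-D3(BJ)/def2-SVP: this step's barrier moves by -8.1 kcal/mol between the two. Over 53 steps of the class, computed alike, that change has a median of -8.0 kcal/mol; its middle eight tenths run from -10.4 kcal/mol to -6.1 kcal/mol: this step lies inside that span. For a next step of this class computed alike, add the class's median to its barrier at B3LYP/def2-SVP and allow 2.4 kcal/mol either way for the barrier at B3LYP-D3(BJ)/def2-SVP: in the class itself that held for eight of ten or more of the steps. If nothing is added, this step's barrier at B3LYP/def2-SVP is 8.1 kcal/mol off the one at B3LYP-D3(BJ)/def2-SVP; the class's median added gives a sum of 18.2 kcal/mol, 0.1 kcal/mol away: within the allowance. This step is itself among the 53 steps counted.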